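A forecaster handed this step would look first at the drawn nitrogen and its chlorine. The step as drawn is `FC(F)(F)c1cccc([CH2:5][C:4](=[O:1])[N-:6][Cl:7])c1>>FC(F)(F)c1cccc([CH2:5][N:6]=[C:4]=[O:1])c1.[Cl-:7]`. As drawn, from left to right, this step is a Hofmann rearrangement of an N-haloamide anion to an isocyanate and a halide ion. In the reactant the carbonyl carbon C4 bears O1, the anionic nitrogen N6 and the methylene carbon C5, and N6 in turn bears Cl7. C5 is joined to a benzene ring, and the trifluoromethyl group stands on that ring in the meta position. The ring and its trifluoromethyl group are the same on both sides of the arrow. In the product N6 is bonded to C5, C4 carries double bonds to N6 and O1, and Cl7 has left as a free chloride ion. The reactant is one anion, and the products are one neutral molecule and one anion. The negative charge is drawn on N6 on the left and on Cl7 on the right. Read from the drawing, C5-N6 forms, C5-C4 breaks and N6-Cl7 breaks. C4-N6 rises to a double bond.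

The forecaster pictured C5 moving from C4 to N6 as chloride departs. The forecaster reasoned that the aryl ring would stabilise partial positive character on C5 during the shift. It reasoned that the strongly withdrawing trifluoromethyl group would damp that help. The nitrogen anion was thought to be the driving force of the step. The forecaster thought that the surrounding medium would stabilise both the reactant anion and the departing chloride. The forecaster inferred a figure for the barrier from this balance of effects. For the geometry, the forecaster assumed that C5 would stand roughly midway between its old and new partners. C5-C4 should be stretched beyond a normal single bond, and C5-N6 should be partly formed. The forecaster judged that the migrating carbon would be about equally shared and that chloride would be only part way out. The forecaster concluded that the transition state would sit centrally between reactant and product.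

The geometry along the path comes first. The path opens with C5-C4 at 1.55 Å at the reactant end of the path and N6-Cl7 at 1.82 Å. Next in the optimised structures comes C5-C4 at 1.76 Å at the transition state. The forecast of 1.95 Å for C5-C4 was 0.19 Å too long. On the product side stands C5-N6 at 1.44 Å at the product end of the path. The forming bond itself has C5-N6 at 2.12 Å at the transition state. The forecast of 2.05 Å for C5-N6 was 0.07 Å too short, which counts as a hit. The bond to the leaving chlorine reaches N6-Cl7 at 2.44 Å.

Energies are the next question. For these, unless something else is named, an energy here is a free energy (low modes after Grimme, 1 atm) at ωB97M-V/def2-TZVP on geometries from B3LYP-D3(BJ)/ma-def2-SVP (with p functions on hydrogen) in a conductor-like polarizable continuum model of water, and a barrier is counted from the reactant at its lowest located minimum; the geometries were optimised in that medium too. The overall balance of the step is a reaction energy of -41.1 kcal/mol in free energy (low modes after Grimme, 1 atm) between the separate, relaxed molecules of the two sides at ωB97M-V/def2-TZVP//B3LYP-D3(BJ)/ma-def2-SVP (with p functions on hydrogen) in a conductor-like polarizable continuum model of water. The climb to the saddle point comes out as a 19.8 kcal/mol barrier in free energy (low modes after Grimme, 1 atm) above the reactant at its lowest located minimum at ωB97M-V/def2-TZVP//B3LYP-D3(BJ)/ma-def2-SVP (with p functions on hydrogen) in a conductor-like polarizable continuum model of water. The blind forecast of 22.0 kcal/mol for the barrier in free energy (low modes after Grimme, 1 atm) above the reactant at its lowest located minimum at ωB97M-V/def2-TZVP//B3LYP-D3(BJ)/ma-def2-SVP (with p functions on hydrogen) in a conductor-like polarizable continuum model of water was 2.2 kcal/mol too high.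

What remains is the state of the bonding at the saddle point. For this, by bond order is meant the Wiberg bond order in the IAO basis, by charge the IAO charge, at B3LYP-D3(BJ)/ma-def2-SVP (with p functions on hydrogen). The path begins with Cl7 with a charge of -0.14 e at the reactant end of the path and N6 with a charge of -0.54 e. Then stand Cl7 with a charge of -0.72 e at the transition state and N6 with a charge of -0.34 e. Among the breaking bonds, the bond order of N6-Cl7 at the transition state, 0.31, is smaller than that of C5-C4, 0.55. The new bond shows a C5-N6 bond order of 0.25 at the transition state. The migrating carbon is thus less equally shared than the forecaster judged, and is still bound more to C4 than to N6. Around the carbonyl carbon the structure has a C4-N6 bond order of 1.75 and an O1-C4 bond order of 1.61. As for the course of the path, the path runs in one stage, and along the path N6-Cl7 changes before C5-N6. Counted between the two ends of the path, N6-Cl7 has made 66% of its change in bond order at the transition state, while C5-C4 has made 41% of its change in bond order. For the new bond, C5-N6 has made 25% of its change in bond order. On average the three forming and breaking bonds stand at 44% of their change in bond order. The blind forecast that the transition state would be central holds: the saddle point is central.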